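`C[C:6](C)(C)[N:7]=O.N[OH:5]`

I need two new bonds, C6-H5 and N7-O5. I have to break two others, O5-H5 and C6-N7. Now the structures. In `C[C:6](C)(C)[N:7]=O`, C6 carries three methyl groups and N7, and N7 carries a doubly bonded oxygen. In `N[OH:5]`, O5 carries H5 and an amino nitrogen. So H5 leaves O5 for C6, and O5 takes the place of C6 on N7. That gives `C[CH:6](C)C` and `N[O:5][N:7]=O`. At the saddle point the reacting atoms C6, N7, O5 and H5 form a ring of four atoms. I take its geometry, and those of the minima on both sides, as optimised at B3LYP-D3(BJ)/def2-SVP. Every other level here is a single point on those geometries.

How high does this saddle point stand? How far does that number differ from level to level? Where do the two sides of the reaction stand against each other?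

I settle the convention now: barriers are counted from the separated molecules; unless something else is named they are given in electronic energy, in the gas phase, at B3LYP-D3(BJ)/def2-SVP.

I take the shifts ahead of the barriers. I start with one functional and its dispersion term. At B3LYP-D3(BJ)/def2-SVP, in electronic energy, the D3(BJ) dispersion term lowers the barrier, counted from the separated molecules, by 4.1 kcal/mol. Next I step to the other functional and the other basis set. Set against B3LYP-D3(BJ)/def2-SVP, ωB97M-V/def2-TZVP//B3LYP-D3(BJ)/def2-SVP raises the barrier, counted from the separated molecules, by 17.1 kcal/mol, both in electronic energy in the gas phase.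

Now the barriers, in the same order of levels. I begin with the level of the geometry, where the calculation gives a barrier of 46.7 kcal/mol in electronic energy above the separated molecules at B3LYP-D3(BJ)/def2-SVP in the gas phase. Then I remove the dispersion term and write down a barrier of 50.9 kcal/mol in electronic energy above the separated molecules at B3LYP/def2-SVP//B3LYP-D3(BJ)/def2-SVP in the gas phase. The other functional and basis set bring a barrier of 63.8 kcal/mol in electronic energy above the separated molecules at ωB97M-V/def2-TZVP//B3LYP-D3(BJ)/def2-SVP in the gas phase.

Now the two sides of the reaction, in that order again. I start from a -0.7 kcal/mol reaction energy in electronic energy between the separate, relaxed molecules of the two sides at B3LYP-D3(BJ)/def2-SVP in the gas phase. Next I note a -2.1 kcal/mol reaction energy in electronic energy between the separate, relaxed molecules of the two sides at B3LYP/def2-SVP//B3LYP-D3(BJ)/def2-SVP in the gas phase. I finish with a 4.0 kcal/mol reaction energy in electronic energy between the separate, relaxed molecules of the two sides at ωB97M-V/def2-TZVP//B3LYP-D3(BJ)/def2-SVP in the gas phase.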